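The reacting atoms of `O=c1o[cH:8][cH:4][cH:1][cH:5]1.C[C:3](C)=[CH:2]Cl>>C[C:3]1(C)[C@H:5]2C(=O)O[C@H:8]([CH:4]=[CH:1]2)[C@@H:2]1Cl` carry distinct neighbours. In the ring of `O=c1[cH:5][cH:1][cH:4][cH:8]o1`, C8 carries the ring oxygen and C5 stands next to the carbonyl carbon, with C4 and C1 lying between them. In `C[C:3](C)=[CH:2]Cl`, C3 carries two methyl groups and C2 carries the chlorine. Two bonds form, C5-C3 and C8-C2. C3-C2 drops to a single bond, C5-C1 and C4-C8 drop to single bonds, and C1-C4 rises to a double bond. The step drawn here, read from left to right, is a Diels-Alder reaction of a 2-pyrone with an alkene.

The forecaster reasoned that the carbonyl group would leave the ring wanting an electron-rich partner, and that the methyl groups and the chlorine would make the alkene a mediocre match. It expected the quaternary carbon forming at C3 to add to the cost. For the overall energy, the forecaster reasoned that turning two pi bonds into two sigma bonds would release energy. It reasoned that the lost ring delocalization and the heavily substituted bicyclic frame would cut into that release.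

What follows is electronic energy at ωB97M-V/def2-TZVP on geometries from B3LYP-D3(BJ)/def2-SVP in the gas phase wherever nothing else is named, with each barrier counted from the separated molecules. The calculation gives a 23.0 kcal/mol barrier in electronic energy above the separated molecules at ωB97M-V/def2-TZVP//B3LYP-D3(BJ)/def2-SVP in the gas phase. The blind forecast of 31.0 kcal/mol for the barrier in electronic energy above the separated molecules at ωB97M-V/def2-TZVP//B3LYP-D3(BJ)/def2-SVP in the gas phase was 8.0 kcal/mol too high.

That saddle point can be quoted in other kinds of energy. Zero-point energy enters with a 24.4 kcal/mol barrier in electronic energy with zero-point energy above the separated molecules at ωB97M-V/def2-TZVP//B3LYP-D3(BJ)/def2-SVP in the gas phase. The enthalpy of activation is the difference in enthalpy between the transition state and the starting molecules, the heat taken up at constant pressure in reaching the saddle point. This quantity appears as a 23.6 kcal/mol barrier in enthalpy above the separated molecules at ωB97M-V/def2-TZVP//B3LYP-D3(BJ)/def2-SVP in the gas phase. The free energy comes next, with a 38.5 kcal/mol barrier in free energy (harmonic, 1 atm) above the separated molecules at ωB97M-V/def2-TZVP//B3LYP-D3(BJ)/def2-SVP in the gas phase. The treatment of the low modes brings a 38.7 kcal/mol barrier in free energy (low modes after Grimme, 1 atm) above the separated molecules at ωB97M-V/def2-TZVP//B3LYP-D3(BJ)/def2-SVP in the gas phase. The standard state completes the series with a 36.8 kcal/mol barrier in free energy (low modes after Grimme, 1 M) above the separated molecules at ωB97M-V/def2-TZVP//B3LYP-D3(BJ)/def2-SVP in the gas phase.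

The complex of the two partners, the minimum at the reactant end of the path, offers a second zero. Counted from it, the electronic energy shows a 30.6 kcal/mol barrier in electronic energy above the complex of the two partners at ωB97M-V/def2-TZVP//B3LYP-D3(BJ)/def2-SVP in the gas phase. The free energy from this zero stands as a 32.6 kcal/mol barrier in free energy (low modes after Grimme, 1 M) above the complex of the two partners at ωB97M-V/def2-TZVP//B3LYP-D3(BJ)/def2-SVP in the gas phase. Counted from the complex of the two partners the barrier in electronic energy at B3LYP-D3(BJ)/def2-SVP in the gas phase is 10.1 kcal/mol higher than counted from the separated molecules. Keep basis-set superposition in mind: with a double-zeta basis, partners that sit close use each other's basis functions, so the complex and the saddle point both come out a few kcal/mol too low relative to the separated molecules.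

The step ends at the adduct `CC1(C)[C@@H]2C=C[C@@H](OC2=O)[C@@H]1Cl`. The path shows a reaction energy in electronic energy between the minima at the two ends of the path at ωB97M-V/def2-TZVP//B3LYP-D3(BJ)/def2-SVP in the gas phase that comes to -20.4 kcal/mol. The same path has a reaction energy in electronic energy between the minima at the two ends of the path at B3LYP-D3(BJ)/def2-SVP in the gas phase that comes to -12.2 kcal/mol. The step yields a reaction energy in electronic energy between the separate, relaxed molecules of the two sides at ωB97M-V/def2-TZVP//B3LYP-D3(BJ)/def2-SVP in the gas phase that comes to -28.0 kcal/mol. The blind forecast of -17.0 kcal/mol for the reaction energy in electronic energy between the separate, relaxed molecules of the two sides at ωB97M-V/def2-TZVP//B3LYP-D3(BJ)/def2-SVP in the gas phase was 11.0 kcal/mol too high.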